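How far apart do two calculations put the barrier of this step, and what do I allow for on a next step of its kind?

Let me start with what the drawing shows at the reacting atoms: `CCC[C:5](=[CH2:9])[CH2:6][S@@:1](C)=[O:2]>>CCC[C:5]([CH2:9][O:2][S:1]C)=[CH2:6]`. S1 carries a methyl group, the oxygen O2 and the methylene carbon C6, and the drawing marks S1 as a stereocentre. C6 is joined to C5, which bears a propyl chain and a double bond to C9, a methylene end with two hydrogens. As drawn, from left to right, this step is a [2,3]-sigmatropic rearrangement of an allylic sulfoxide or selenoxide (the Mislow-Evans type).

Read along the reactant and you meet five atoms in a row: O2, S1, C6, C5, C9. C6 and C9 each carry two hydrogens, and the propyl chain stands on the middle carbon, C5. The two ends of that row, O2 and C9, are the atoms that become bonded: C9-O2 forms. In the same step C6-S1 breaks. Three further bonds change their order as drawn: C5-C6 rises to a double bond, C9-C5 drops to a single bond, and S1-O2 drops to a single bond. At the saddle point the reacting atoms make up a ring of five atoms, with S1, O2, C9, C5 and C6 as its members.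

Reactant and product are both open chains with the same atoms. The product, `[CH2:6]=[C:5](CCC)[CH2:9][O:2][S:1]C`, has a new link from carbon through oxygen to sulfur: C9 now bears O2, and O2 is bonded to S1, which keeps its methyl group and carries no stereo mark. C6 is now the methylene end of the double bond to C5, and the propyl chain stays on C5.

Both barriers are electronic energies in the gas phase, counted from the reactant at its lowest located minimum, on geometries from B3LYP-D3(BJ)/def2-SVP. Between M06-2X/def2-TZVP and ωB97M-V/def2-TZVP this step's barrier moves by +0.8 kcal/mol: from 27.6 kcal/mol to 28.4 kcal/mol. For that change the class's median is +0.4 kcal/mol over 99 steps computed alike; eight of ten lie between -0.2 kcal/mol and +1.0 kcal/mol; this step lies inside that span. The class's median move, +0.4 kcal/mol, is small: what counts on a next step of this class computed alike is the allowance: the barrier at M06-2X/def2-TZVP with the median added came within 0.6 kcal/mol of the barrier at ωB97M-V/def2-TZVP in eight of ten or more of these steps. For this step the sum is 28.0 kcal/mol and the barrier at ωB97M-V/def2-TZVP 28.4 kcal/mol: 0.4 kcal/mol apart, within the allowance; without the median added the miss is 0.8 kcal/mol; this step is itself among the 99 steps counted.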